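`N#CC[C:9](CC#N)=[S+:2][O-:5].C[C:1]#[C:7]Br>>C[C:1]1=[C:7](Br)[C:9](CC#N)(CC#N)[S:2][O:5]1`

`COC[C:9](COC)=[S+:2][O-:5].C[C:1]#[C:7]Br>>COC[C:9]1(COC)[S:2][O:5][C:1](C)=[C:7]1Br`

Read from left to right, both reactions drawn here are of one class: each is a 1,3-dipolar cycloaddition of a sulfine (a thiocarbonyl oxide) to an alkyne.

Same in both: the alkyne partner and the sulfine core. The alkyne has its triple bond between C1 and C7, with a methyl group on C1 and a bromine on C7. In the sulfine core, C9 is double-bonded to S2 and S2 is bonded to O5, with a formal plus on S2 and a formal minus on O5.

In both reactions two bonds form, C9-C7 and O5-C1. C9-S2 drops to a single bond, and C7-C1 drops to a double bond.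

The one thing changed is the pair of groups on C9, and C9 is itself a reacting atom: it gains the new bond to C7. In the cyanomethyl member C9 carries two cyanomethyl groups, each a methylene with a cyano group on it. In the methoxymethyl member it carries two methoxymethyl groups, each a methylene with a methoxy group on it. Either way, the methylene carbons are bonded straight to C9.

Each product is a neutral five-membered ring, running C9, S2, O5, C1, C7 and back to C9. C9 keeps its two groups there, as a saturated ring carbon.

Both members' barriers are counted from the separated molecules; the geometries come from B3LYP-D3(BJ)/def2-SVP for both kinds of energy, the harmonic frequencies from the same level; the numbers compared are barriers at B3LYP-D3(BJ)/def2-SVP in the gas phase; gaps of 1.0 kcal/mol or less are left uncalled; 298.15 K and 1 atm, ideal gas, are the conditions of the free energies; two freely moving molecules have become one body at the saddle point, which trades translation and rotation for vibration, and the free energy counts this trade where the electronic energy does not.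

The cyanomethyl member's barrier stands at 10.3 kcal/mol and the methoxymethyl member's at 7.8 kcal/mol in electronic energy, a gap of 2.5 kcal/mol with the methoxymethyl member as the lower.

The barriers in free energy are 23.8 kcal/mol for the cyanomethyl member and 22.1 kcal/mol for the methoxymethyl member: the two lie 1.7 kcal/mol apart, and the methoxymethyl member has the lower barrier.

From electronic energy to free energy the cyanomethyl member's barrier moves by +13.5 kcal/mol and the methoxymethyl member's by +14.3 kcal/mol; the methoxymethyl member's barrier less the cyanomethyl member's makes a gap of -2.5 kcal/mol before the change and of -1.7 kcal/mol after, a move of 0.8 kcal/mol.

For the 562 pairs counted in this class, which 457 reactions make up, 13.5 kcal/mol is the median size of a barrier's move and 0.4 kcal/mol that of a gap's; eight of ten gaps move by 0.7 kcal/mol or less; counted over the 276 pairs whose gap is called in electronic energy: the same order in free energy in 221, the other order in none, too close to call in 55; this pair is one of those counted.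

When a further pair of the class is taken up, the estimate of the gap in free energy is the gap in electronic energy, to within 0.7 kcal/mol in eight cases of ten; a single barrier is another matter: its median move, 13.5 kcal/mol, is at least twice the gap's, 0.4 kcal/mol; these numbers are on the change of the kind of energy alone, not on how true the harmonic treatment is.

This pair's own move of the gap, 0.8 kcal/mol, lies beyond the 0.7 kcal/mol that covers eight cases of ten; the order of the two holds, with the methoxymethyl member the lower in electronic energy as in free energy.

How often such an estimate holds was counted on some computed cases of the class; for further cases it may hold less often.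

Oxidised sulfur needs a larger basis than def2-SVP. The electronic barriers are better taken from ωB97M-V/def2-TZVP, which on the same geometries gives 20.9 kcal/mol for the cyanomethyl member and 18.5 kcal/mol for the methoxymethyl member.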